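Which bonds change when this enone meets this cyclic enol ether, and how far is the barrier of the step corrected? In `FC(F)(F)[C:4]([CH:9]=[CH2:5])=[O:3].C1CO[CH:6]=[CH:8]C1>>FC(F)(F)[C:4]1=[CH:9][CH2:5][C@H:6]2OCCC[C@H:8]2[O:3]1` the trifluoromethyl group sits on the carbonyl carbon C4, which is double-bonded to O3 and joined to the vinyl carbon C9, and C9 is double-bonded to the methylene end C5. The step drawn here, read from left to right, is a hetero-Diels-Alder reaction of a heterodiene with an alkene. The heterodiene is the chain of O3, C4, C9 and C5. The alkene is the C6-C8 double bond of the enol ether, a six-membered ring with one oxygen: C6 carries that ring oxygen, C8 a ring methylene, and each of them one hydrogen. C5-C6 forms, joining the methylene end to the carbon beside the ring oxygen, and O3-C8 forms, joining the carbonyl oxygen to the other alkene carbon. C4-O3 drops to a single bond, C5-C9 drops to a single bond, C6-C8 drops to a single bond, and C9-C4 rises to a double bond. At the saddle point the reacting atoms form a ring of six atoms, and its shape is exo. The product holds a new six-membered ring fused to the enol ether's ring along C6-C8; C4 now bears O3 by a single bond beside the trifluoromethyl group, and C6 and C8 are stereocentres. In this class two molecules meet at the saddle point; its barriers here are measured from the separated molecules, at B3LYP-D3(BJ)/def2-SVP, on that level's own geometries and harmonic frequencies, each gas ideal at 1 atm, 298.15 K. To the electronic barrier are added the changes in zero-point energy and thermal enthalpy and the entropy term, which is minus the temperature times the change in entropy. The electronic barrier of this step, 16.4 kcal/mol, becomes 31.3 kcal/mol in free energy: the correction amounts to +14.9 kcal/mol. Taken alone the entropy term amounts to +14.2 kcal/mol; joining two freely moving molecules into one unit at the saddle point trades translation and rotation for vibration. +14.6 kcal/mol is the median correction over 153 of the class's steps, and +13.8 kcal/mol to +15.5 kcal/mol holds four in five of them; the step told here lies inside that range. An estimate for a further step of the class: its electronic barrier and 14.6 kcal/mol on top, give or take 0.9 kcal/mol; at least four counted steps in five bear that out. Checked on this step itself: 31.0 kcal/mol from the rule, 31.3 kcal/mol from the calculation, a distance of 0.3 kcal/mol, inside the margin. This step's electronic barrier is better taken from ωB97M-V/def2-TZVP, which on the same geometries gives 23.6 kcal/mol.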